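We write the step on the board, `C[CH:2]=[N+:8]=[N-:6].C[C:3](C)=[CH:5]C1CCC1>>C[C@@H:2]1[N:8]=[N:6][C:3](C)(C)[C@H:5]1C1CCC1`, and begin with the bonds. C2-C5 forms and N6-C3 forms. C2-N8 drops to a single bond. C5-C3 drops to a single bond. C2 carries one methyl group, C3 carries two, and C5 carries the four-membered carbon ring. In the product, C2, N8, N6, C3 and C5 make up a ring of five atoms.

The step drawn here, read from left to right, is a 1,3-dipolar cycloaddition of a diazo compound to an alkene.

So what do we mean when we say the barrier of this step? Which kind of energy do we quote, and how far does the number move when we change the kind of energy or the method?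

We need one convention on the board: unless the sentence names something else, read every energy as electronic energy at ωB97M-V/def2-TZVP on geometries from B3LYP-D3(BJ)/def2-SVP in the gas phase and every barrier as measured from the separated molecules. On that footing, the calculation gives a 15.3 kcal/mol barrier at ωB97M-V/def2-TZVP//B3LYP-D3(BJ)/def2-SVP in the gas phase, in electronic energy, above the separated molecules.

Now we walk from one kind of energy to the next. With zero-point energy included, the saddle point stands at a 16.6 kcal/mol barrier at ωB97M-V/def2-TZVP//B3LYP-D3(BJ)/def2-SVP in the gas phase, in electronic energy with zero-point energy, above the separated molecules. Enthalpy comes next, with a 15.8 kcal/mol barrier at ωB97M-V/def2-TZVP//B3LYP-D3(BJ)/def2-SVP in the gas phase, in enthalpy, above the separated molecules. The barrier, counted from the separated molecules, moves by 0.5 kcal/mol when enthalpy takes the place of electronic energy at B3LYP-D3(BJ)/def2-SVP in the gas phase: the two values count as about the same.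

The quantity we turn to now is the one that enters the rate constant of transition state theory: the gap between the saddle point and the reactants once their thermal motion is counted. For the harmonic treatment, we arrive at a 30.1 kcal/mol barrier at ωB97M-V/def2-TZVP//B3LYP-D3(BJ)/def2-SVP in the gas phase, in free energy (harmonic, 1 atm), above the separated molecules. Treating the low modes after Grimme, we read a 30.2 kcal/mol barrier at ωB97M-V/def2-TZVP//B3LYP-D3(BJ)/def2-SVP in the gas phase, in free energy (low modes after Grimme, 1 atm), above the separated molecules. A change of standard state brings the harmonic treatment to a 28.2 kcal/mol barrier at ωB97M-V/def2-TZVP//B3LYP-D3(BJ)/def2-SVP in the gas phase, in free energy (harmonic, 1 M), above the separated molecules. The same change brings the Grimme treatment to a 28.3 kcal/mol barrier at ωB97M-V/def2-TZVP//B3LYP-D3(BJ)/def2-SVP in the gas phase, in free energy (low modes after Grimme, 1 M), above the separated molecules. The barrier, counted from the separated molecules, rises by 13.0 kcal/mol when free energy (low modes after Grimme, 1 M) takes the place of electronic energy at B3LYP-D3(BJ)/def2-SVP in the gas phase.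

What happens if we keep the structures and change the method? On the geometries optimised at B3LYP-D3(BJ)/def2-SVP, the saddle point's and those of the minima on both sides, the barrier in electronic energy above the separated molecules in the gas phase comes to 11.8 kcal/mol at B3LYP-D3(BJ)/def2-SVP, 14.1 kcal/mol at M06-2X/6-311+G(d,p), 17.1 kcal/mol at M06-2X/def2-TZVP, 11.6 kcal/mol at PBE0-D3(BJ)/def2-SVP and 15.3 kcal/mol at ωB97M-V/def2-TZVP. We take the shifts one at a time. With B3LYP-D3(BJ)/def2-SVP as the reference, M06-2X/6-311+G(d,p)//B3LYP-D3(BJ)/def2-SVP gives a barrier, counted from the separated molecules, that is 2.3 kcal/mol higher, in electronic energy in the gas phase. With B3LYP-D3(BJ)/def2-SVP as the reference, M06-2X/def2-TZVP//B3LYP-D3(BJ)/def2-SVP gives a barrier, counted from the separated molecules, that is 5.3 kcal/mol higher, in electronic energy in the gas phase. With B3LYP-D3(BJ)/def2-SVP as the reference, PBE0-D3(BJ)/def2-SVP//B3LYP-D3(BJ)/def2-SVP moves the barrier, counted from the separated molecules, by no more than 0.2 kcal/mol, in electronic energy in the gas phase: the two values count as about the same.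

Where does the step lead?

The path shows a reaction energy of -30.5 kcal/mol at B3LYP-D3(BJ)/def2-SVP in the gas phase, in electronic energy, between the minima at the two ends of the path.

The step has a reaction energy of -39.2 kcal/mol at ωB97M-V/def2-TZVP//B3LYP-D3(BJ)/def2-SVP in the gas phase, in electronic energy, between the minima at the two ends of the path.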